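`C[C:4]1=[C:8](C)[C@H:5](Oc2ccccc2)[C:6]1=O`

C6-C5, C6-C4, C8-C5 and C4-C8 are the bonds that change in `C[C:4]1=[C:8](C)[C@H:5](Oc2ccccc2)[C:6]1=O>>C[C:4](/[C:8](C)=[CH:5]\Oc1ccccc1)=[C:6]=O`. C6-C5 breaks, C6-C4 rises to a double bond, C8-C5 rises to a double bond, and C4-C8 drops to a single bond. Nothing enters and nothing leaves: the step is an isomerisation, with one bond lost and no new connection between atoms.

What does the reactant hold? It is a cyclobutenone, a four-membered carbon ring. C4 and C8 share the ring's double bond, and each carries a methyl group. C6 is the carbonyl carbon, bonded to C4 and C5. C5 is the one saturated ring carbon: it bears a hydrogen and the phenoxy group, and it is a stereocentre.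

What does each ring atom become? With C6 and C5 apart, the ring is open and the four carbons form a chain running C6, C4, C8, C5. C6 keeps its oxygen and ends as the middle carbon of a ketene, with double bonds to C4 and to that oxygen. C4 keeps its methyl group and is the other ketene carbon. C8 keeps its methyl group and now has its double bond to C5. C5 carries three groups in place of four, so its stereocentre is gone. In the drawn product, the phenoxy group and C4 stand cis across the double bond between C8 and C5.

How do the electrons get there? Drawn with arrows, the pair of C6-C5 moves in between C5 and C8, and the pair of the ring's double bond moves in between C4 and C6. The carbonyl stays in place, and the phenoxy group and both methyl groups take no part in the arrows.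

How high is the saddle point between these two structures?

Energies are electronic, at B3LYP-D3(BJ)/def2-SVP; the barrier is counted from the minimum at the reactant end of the path; each number in a solvent rests on single points at the gas-phase geometries and is set against the gas phase; 0.5 kcal/mol or less counts as about the same.

For the opening of the ring, the calculation arrives at a barrier of 35.2 kcal/mol in the gas phase.

Acetonitrile raises the barrier by 0.8 kcal/mol in the conductor-like model and raises it by 1.3 kcal/mol in SMD.

Toluene raises the barrier by 0.4 kcal/mol in the conductor-like model and raises it by 1.0 kcal/mol in SMD: the first counts as about the same as in the gas phase.

Between the two solvents in the conductor-like model the barrier differs by 0.4 kcal/mol, which counts as about the same.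

Charges are IAO charges.

The labelled atoms are the ring carbons C4, C8, C5 and C6 as drawn: C6-C5 breaks, C6-C4 and C8-C5 rise to double bonds, and C4-C8 drops to a single bond.

The labelled atoms bear about as much charge, whatever its sign, at the transition state as at the reactant end of the path.

Take 100 steps computed alike whose labelled atoms bear about as much charge, signs aside, at the transition state: acetonitrile in the conductor-like model lowers the barrier in 48 of them, leaves it about the same in 35 and raises it in 17; this step is among the 17 with the higher barrier; in SMD acetonitrile raises this step's barrier.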